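`CO[C:8](=[O:7])[CH-:5][N+:1]#[C:9]c1cccc(C#N)c1>>CO[c:8]1[o:7][c:9](-c2cccc(C#N)c2)[n:1][cH:5]1`

`CO[C:8](=[O:7])[CH-:5][N+:1]#[C:9]c1ccc(F)cc1>>CO[c:8]1[o:7][c:9](-c2ccc(F)cc2)[n:1][cH:5]1`

Read from left to right, both reactions drawn here are of one class: each is a ring closure of a C-acyl nitrile ylide to an oxazole.

The 3-cyanophenyl member and the 4-fluorophenyl member differ at one place, the group on C9: in the 3-cyanophenyl member a phenyl ring with a cyano group meta to the ring carbon bonded to C9, in the 4-fluorophenyl member a phenyl ring with a fluorine para to that carbon. The rest of the two starting molecules is the same. Each is a nitrile ylide: N1 stands between C5 and C9, carries the formal positive charge and has a triple bond to C9, while C5 carries one hydrogen and the formal negative charge. C5 also bears a methyl ester, with C8 as its carbonyl carbon and O7 as its carbonyl oxygen.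

In both reactions one bond forms, C9-O7, and none breaks. C8-O7 drops to a single bond, C5-C8 rises to a double bond, and C9-N1 drops from a triple to a double bond. C9 is an atom that gains a bond, and the aryl ring stands directly on it; the cyano group and the fluorine stand further off, on that ring.

Each product is an oxazole, a five-membered ring with one oxygen and one nitrogen. In it C8 carries the methoxy group, C5 keeps its hydrogen, and C9 carries the aryl ring of its member.

One set of geometries, from the gas phase, serves both media; the zero of both barriers is the reactant at its lowest located minimum; a gap is called only where it is larger than 1.0 kcal/mol; electronic energy and the level B3LYP-D3(BJ)/def2-SVP apply to every barrier here.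

For the 3-cyanophenyl member the barrier in the gas phase is 6.0 kcal/mol, for the 4-fluorophenyl member it is 7.1 kcal/mol, a gap of 1.1 kcal/mol with the 3-cyanophenyl member as the lower.

In a conductor-like polarizable continuum model of acetonitrile the calculation gives 7.7 kcal/mol for the 3-cyanophenyl member and 9.3 kcal/mol for the 4-fluorophenyl member: the two lie 1.6 kcal/mol apart, and the 3-cyanophenyl member has the lower barrier.

The 3-cyanophenyl member's barrier moves by +1.7 kcal/mol from the gas phase to the conductor-like model of acetonitrile, the 4-fluorophenyl member's by +2.2 kcal/mol; the gap, the 4-fluorophenyl member's barrier less the 3-cyanophenyl member's, goes from +1.1 kcal/mol to +1.6 kcal/mol: a move of 0.5 kcal/mol.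

Across 40 counted pairs of 41 reactions in this class, 1.4 kcal/mol is the median size of a barrier's move and 0.5 kcal/mol that of a gap's; eight of ten gaps move by 1.0 kcal/mol or less; 23 of the pairs have a gap that is called in the gas phase: in the conductor-like model of acetonitrile the order is kept in 15 of these, turned round in none and too close to call in 8; the class's count takes in this pair too.

Where a further pair of the class comes in, carry the gap over from the gas phase to the conductor-like model of acetonitrile unchanged and allow 1.0 kcal/mol, which covers eight cases of ten; against a gap's 0.5 kcal/mol, a barrier's own median move is 1.4 kcal/mol: twice as much or more; the 1.0 kcal/mol comes from the spread of the gaps' moves and says nothing of the error of the continuum model.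

This pair's gap moves by 0.5 kcal/mol, within the allowance of 1.0 kcal/mol; and the order stands: the lower barrier is the 3-cyanophenyl member's in the gas phase and in the conductor-like model of acetonitrile.

How often such an estimate holds was counted on some computed cases of the class; for further cases it may hold less often.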